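I start with what the forecaster had in hand. It saw the two drawn structures, the bonds that change, the level and the medium. It saw no energy, no length, no bond order. I take the same view for a moment.

The reactant is `C/[N:9]=[C:6](\C)C[O:4][C:7]#N`. An imine sits at one end, with N9 double-bonded to C6. C6 carries a methyl group and a methylene group. That methylene group leads to O4, and O4 holds the cyano carbon C7. The product is `C[N:9]([C:7]#N)[C@:6]1(C)C[O:4]1`. Now C7 sits on N9, and O4 is tied to C6 in a three-membered ring. I list the changes. N9-C7 forms. C6-O4 forms. O4-C7 breaks. C6-N9 drops to a single bond.

Now the reasoning from the structures alone. The forecaster reasoned that N9 attacks C7 with its lone pair and that this attack is the leading event. It expected O4 to be set free and then to close onto C6. The forecaster judged the closure of the small ring to be the demanding part, so C6-O4 should still be long at the saddle point. It expected O4-C7 to be only partly stretched there. The forecaster thought that three bonds changing in one step should cost a good deal of energy. The forecaster argued that the gain from the new bond to nitrogen would be offset by the small ring. From that balance it expected a transition state in the middle of the path.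

I turn to the optimised saddle point, where the reacting atoms form a ring of four atoms. I take the closing bond, and the geometry has C6-O4 measuring 2.14 Å at the transition state. The forecast of 2.05 Å for C6-O4 came out 0.09 Å too short, which counts as a hit. Next the bond from oxygen to the cyano carbon. It starts as O4-C7 measuring 1.29 Å at the reactant end of the path, and the saddle point has O4-C7 measuring 2.21 Å at the transition state. On this stretch, the forecast of 1.85 Å for O4-C7 came out 0.36 Å too short.

I want the height next, and I fix the convention once: the level is ωB97M-V/def2-TZVP//B3LYP-D3(BJ)/def2-SVP in the gas phase and the energies are given in electronic energy, unless something else is named; a barrier is counted from the minimum at the reactant end of the path. The climb comes out as a barrier of 48.2 kcal/mol in electronic energy above the minimum at the reactant end of the path at ωB97M-V/def2-TZVP//B3LYP-D3(BJ)/def2-SVP in the gas phase. As for that height, the blind forecast of 42.0 kcal/mol for the barrier in electronic energy above the minimum at the reactant end of the path at ωB97M-V/def2-TZVP//B3LYP-D3(BJ)/def2-SVP in the gas phase came out 6.2 kcal/mol too low.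

One question is left: where on the path does the saddle point sit? I need bond orders for that, and charges are IAO charges and bond orders are Wiberg bond orders in the IAO basis, at B3LYP-D3(BJ)/def2-SVP. I go bond by bond. N9-C7 has covered 86% of the way to its product bond order at the transition state. O4-C7 has covered 85% of the way to its product bond order. C6-O4 has covered 25% of the way to its product bond order. On average the three forming and breaking bonds stand at 66% of their change in bond order. Regarding the position, the blind forecast that the transition state would be central does not hold: this is a late transition state.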